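The one bond that has to break in `CC(C)Oc1ccc([N:3]2[CH2:1][C:4]2(C#N)C#N)cc1>>CC(C)Oc1ccc([N+:3](=[CH2:1])[C-:4](C#N)C#N)cc1` is C4-C1, and no new bond is drawn as forming. The step drawn here, read from left to right, is a ring opening of an aziridine to an azomethine ylide. The reactant holds a three-membered ring. Its members are N3, C1 and C4. C1 is a methylene carbon, C4 carries two cyano groups, and N3 carries a benzene ring with an isopropoxy group para to the nitrogen. Charges are IAO charges and bond orders are Wiberg bond orders in the IAO basis, at B3LYP-D3(BJ)/def2-SVP. In the product the ring is gone, and N3 keeps both carbons as neighbours. N3-C1 rises to a double bond, N3 bears a formal positive charge and C4 bears a formal negative charge.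

The drawing leaves several matters open. How long is C4-C1 at the saddle point? How much of its bond order remains there, and how much double-bond character has N3-C1 gained? Does electron density reach C4 by that point?

The calculation locates a saddle point with a single imaginary frequency of 501i cm-1. The optimised reactant has a C4-C1 distance of 1.52 Å at the reactant end of the path, and the saddle point has a C4-C1 distance of 1.99 Å at the transition state. The same structure shows a C4-C1 bond order of 0.52, and C4-C1 stands at 56% of its change in bond order. At N3-C1, the saddle point has an N3-C1 bond order of 1.23. Where does this structure lie between the two ends of the path? This is a central transition state, and the path has a single stage.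

The formal charges of the product raise the question of what happens at the carbon bearing the cyano groups. The computed charges are 0.05 e on C4 at the reactant end of the path and -0.04 e on C4 at the transition state. At the methylene end of the breaking bond, the values are -0.12 e on C1 at the reactant end of the path and -0.10 e on C1 at the transition state.

What remains is the height of the step and the place where it ends. The level is ωB97M-V/def2-TZVP//B3LYP-D3(BJ)/def2-SVP in the gas phase and the energies are given in electronic energy, unless something else is named; a barrier is counted from the minimum at the reactant end of the path. Opening the ring costs a barrier in electronic energy above the minimum at the reactant end of the path at ωB97M-V/def2-TZVP//B3LYP-D3(BJ)/def2-SVP in the gas phase that comes to 31.6 kcal/mol. The path ends at `C=[N+](c1ccc(OC(C)C)cc1)[C-](C#N)C#N`, with a 5.0 kcal/mol reaction energy in electronic energy between the minima at the two ends of the path at ωB97M-V/def2-TZVP//B3LYP-D3(BJ)/def2-SVP in the gas phase.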